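Start with the bonds in `C[C@@H:8]1[S:5][CH:2]=[C:1]1CC#N>>C/[CH:8]=[C:1](\CC#N)[CH:2]=[S:5]`. S5-C8 breaks. S5-C2 rises to a double bond, C1-C8 rises to a double bond, and C2-C1 drops to a single bond. No bond forms between atoms that start apart. The reactant ring has four atoms, sulfur among them, with the methyl group on the saturated ring carbon and the cyanomethyl group on a carbon of the ring alkene. Opening it leaves an open chain with a carbon-sulfur double bond at one end.

The step drawn here, read from left to right, is a four-electron ring opening of a 2H-thiete.

One saddle point, several quotable numbers, and I want them kept apart. How high is the barrier? From which starting point is it counted? How far does the number move when the level or the medium changes and the geometries stay put? And where does the step end, in energy, relative to where it began?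

Convention for everything below: unless something else is named, an energy here is an electronic energy at ωB97M-V/def2-TZVP on geometries from B3LYP-D3(BJ)/def2-SVP in the gas phase and a barrier is counted from the reactant at its lowest located minimum. The calculation assigns this step a barrier of 27.5 kcal/mol at ωB97M-V/def2-TZVP//B3LYP-D3(BJ)/def2-SVP in the gas phase, in electronic energy, above the reactant at its lowest located minimum.

The zero comes next. One molecule goes to one molecule, so the count involves no partners. The minimum at the reactant end of the path is a starting point of its own. The same saddle point has a barrier of 27.6 kcal/mol at ωB97M-V/def2-TZVP//B3LYP-D3(BJ)/def2-SVP in the gas phase, in electronic energy, above the minimum at the reactant end of the path.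

Now the level of theory, on the same geometries throughout. With the saddle point and the minima on both sides kept as optimised at B3LYP-D3(BJ)/def2-SVP, the barrier in electronic energy above the reactant at its lowest located minimum in the gas phase comes to 21.7 kcal/mol at B3LYP-D3(BJ)/def2-SVP, 26.6 kcal/mol at ωB97X-D/6-311+G(d,p), 27.6 kcal/mol at ωB97X-D/def2-TZVP and 27.5 kcal/mol at ωB97M-V/def2-TZVP. Against the geometry's own level, in electronic energy in the gas phase, the change from B3LYP-D3(BJ)/def2-SVP to ωB97X-D/6-311+G(d,p)//B3LYP-D3(BJ)/def2-SVP raises the barrier, counted from the reactant at its lowest located minimum, by 4.9 kcal/mol. And with the other basis set, in electronic energy in the gas phase, the change from B3LYP-D3(BJ)/def2-SVP to ωB97X-D/def2-TZVP//B3LYP-D3(BJ)/def2-SVP raises the barrier, counted from the reactant at its lowest located minimum, by 5.9 kcal/mol.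

Last come the continuum models, two for each of two media. For the first medium, at B3LYP-D3(BJ)/def2-SVP, in electronic energy, a conductor-like polarizable continuum model of acetonitrile in place of the gas phase lowers the barrier, counted from the reactant at its lowest located minimum, by 1.2 kcal/mol. The second model of that medium gives its own entry: at B3LYP-D3(BJ)/def2-SVP, in electronic energy, the SMD (solvation model based on density) continuum model of acetonitrile in place of the gas phase lowers the barrier, counted from the reactant at its lowest located minimum, by 1.4 kcal/mol. For the other medium, at B3LYP-D3(BJ)/def2-SVP, in electronic energy, a conductor-like polarizable continuum model of toluene in place of the gas phase moves the barrier, counted from the reactant at its lowest located minimum, by 0.6 kcal/mol: the two values count as about the same. Its second model goes in the notes as well: at B3LYP-D3(BJ)/def2-SVP, in electronic energy, the SMD (solvation model based on density) continuum model of toluene in place of the gas phase moves the barrier, counted from the reactant at its lowest located minimum, by 0.8 kcal/mol: the two values count as about the same.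

The path ends with a reaction energy of -5.1 kcal/mol at B3LYP-D3(BJ)/def2-SVP in the gas phase, in electronic energy, between the minima at the two ends of the path. The same two minima show a reaction energy of 0.7 kcal/mol at ωB97M-V/def2-TZVP//B3LYP-D3(BJ)/def2-SVP in the gas phase, in electronic energy, between the minima at the two ends of the path.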